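Let us start with what sits where in the drawing, `COC(=O)CC[C@H:7]([CH2:9]C)[O:4][C:3](SC)=[S:8]>>COC(=O)CC/[CH:7]=[CH:9]/C.CS[C:3](=[O:4])[SH:8]`. C7 carries O4 and, on its other side, two methylene groups that lead to the methyl ester. O4 is joined to C3, and C3 carries the thiocarbonyl sulfur S8 and a methylthio group. Next door to C7 we have C9, which bears a methyl group and H9. The step drawn here, read from left to right, is a Chugaev elimination. Reading across the arrow, we see that H9-S8 forms, H9-C9 breaks and C7-O4 breaks. On the right of the arrow C7 and C9 are joined by a double bond, O4 is a carbonyl oxygen on C3, and S8 is singly bound to C3 and holds the former H9. The reacting atoms C7, O4, C3, S8, H9 and C9 make up a ring of six atoms at the transition state.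

What should we look for before any numbers come in? The forecaster reasoned that C7-O4 should be a weak bond and that heterolysis at C7 would leave a carbocation-like centre. The forecaster judged the thiocarbonyl sulfur to be a soft and rather weak base, so hydrogen transfer should lag. It expected C7-O4 to change before H9-S8. Both changes should be partly advanced at the saddle, so the transition state should sit midway, neither early nor late. The forecaster argued that the cyclic arrangement would couple all the changes smoothly, so the path should run in one stage with no plateau. It concluded that the barrier would reflect mainly the intrinsic cost of the cyclic hydrogen transfer.

Now we walk the path from the reactant end. Unless the sentence names something else, read every energy as electronic energy at B3LYP-D3(BJ)/def2-SVP in the gas phase and every barrier as measured from the minimum at the reactant end of the path. The bond orders are of Wiberg's kind, in the IAO basis and the charges are IAO charges. We put a finger on H9-S8, H9-C9 and C7-O4. Once 26% of the stretch of the path in which the bonds change lies behind, the electronic energy at B3LYP-D3(BJ)/def2-SVP in the gas phase has come to 25.3 kcal/mol above the minimum at the reactant end of the path; H9-S8 measures 2.14 Å (bond order 0.08), H9-C9 measures 1.11 Å (0.84), C7-O4 measures 1.81 Å (0.63).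

Where does the transition state lie? The transition state is reached at 63% of the stretch of the path in which the bonds change. The blind forecast that the transition state would be central holds: the three forming and breaking bonds have made 47% of their change in bond order at the transition state, on average: by that measure (under 40% early, over 60% late) it is central; where it lies on the way, in per cent of the stretch, is another measure.

How high does it stand? The calculation gives a barrier that comes to 38.0 kcal/mol in electronic energy above the minimum at the reactant end of the path at ωB97M-V/def2-TZVP//B3LYP-D3(BJ)/def2-SVP in the gas phase. Beside that figure we write a barrier that comes to 32.7 kcal/mol in electronic energy above the minimum at the reactant end of the path at B3LYP-D3(BJ)/def2-SVP in the gas phase. The blind forecast of 33.0 kcal/mol for the barrier in electronic energy above the minimum at the reactant end of the path at B3LYP-D3(BJ)/def2-SVP in the gas phase turned out 0.3 kcal/mol too high, which counts as a hit.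

Do the bonds change together or one after the other? The blind forecast that C7-O4 would change before H9-S8 along the path holds: along the path C7-O4 changes before H9-S8. C7-O4 reaches half of its change at 46% of the stretch of the path in which the bonds change, while H9-S8 reaches half of its change at 72% of that stretch. Along the path H9-C9 and H9-S8 change together. The blind forecast that the path would run in one stage holds: along the path the bonds change in one stage.

We now go to the same three bonds again, H9-S8, H9-C9 and C7-O4. Once 95% of the stretch of the path in which the bonds change lies behind, the electronic energy at B3LYP-D3(BJ)/def2-SVP in the gas phase has come to 21.4 kcal/mol above the minimum at the reactant end of the path; H9-S8 measures 1.38 Å (bond order 0.86), H9-C9 measures 1.86 Å (0.09), C7-O4 measures 2.34 Å (0.05). From the point at 95% of that stretch the energy has 13.1 kcal/mol yet to fall to the minimum at the product end of the path. The step comes out with a reaction energy of 8.3 kcal/mol in electronic energy between the minima at the two ends of the path at B3LYP-D3(BJ)/def2-SVP in the gas phase.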